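Which bonds have to be made and broken, and between which labelled atoms, in this step: `C[C:7](=[CH2:1])[C:2](c1ccoc1)=[N+:3]=[N-:9]>>C[C:7]1=[C:2](c2ccoc2)[N:3]=[N:9][CH2:1]1`?

The step drawn here, read from left to right, is a 1,5-electrocyclisation of a vinyldiazo compound to a 3H-pyrazole.

One bond has to be made, C1-N9, and no pair of atoms bonded on the left is parted on the right. C1-C7 drops to a single bond, and C7-C2 rises to a double bond. The carbon-nitrogen bond at C2 is drawn double on the left and single on the right. The reactant is an open chain of C1, C7, C2, N3 and N9 with a methylene end at C1 and a nitrogen end at N9; it bears a formal positive charge on N3 and a formal negative charge on N9. The product is a neutral molecule in which those five atoms form a five-membered ring. C1 is the one atom of that ring with hydrogens, two of them, and it stands between N9 and C7. C7 bears a methyl group. C2 bears a furan ring, attached through a carbon that has no bond to the ring oxygen. N3 and N9 carry no substituent.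

The geometries come from B3LYP-D3(BJ)/def2-SVP and stay the same at both levels; all energies are electronic energies in the gas phase; a reaction energy is the difference between the reactant and the product, each at its lowest located minimum. This step's reaction energy is -11.4 kcal/mol at B3LYP-D3(BJ)/def2-SVP and -17.5 kcal/mol at ωB97M-V/def2-TZVP: the reaction energy shifts by -6.1 kcal/mol. Over 97 counted steps of this class, the same change of level shifts the reaction energy by -6.7 kcal/mol in the median, by -7.8 kcal/mol to -5.7 kcal/mol in eight of ten; among those counted, this step lies inside that span. As to a further step of the class, the estimate of the reaction energy at ωB97M-V/def2-TZVP is the value at B3LYP-D3(BJ)/def2-SVP less 6.7 kcal/mol; the margin is 1.1 kcal/mol (how far the span above reaches from its median); that margin is on the change of level alone. For this step the rule yields -11.4 kcal/mol less 6.7 kcal/mol, that is -18.1 kcal/mol; at ωB97M-V/def2-TZVP the calculation gives -17.5 kcal/mol, 0.6 kcal/mol away, inside the margin.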